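The bonds to be made and broken stand in `C[Si](C)(C)C/[CH:1]=[CH:6]/[CH2:5][O:9][CH:7]=[CH2:4]>>C[Si](C)(C)C[C@@H:1]([CH2:4][CH:7]=[O:9])[CH:6]=[CH2:5]`: C4-C1 forms and O9-C5 breaks. One carbon-carbon bond is gained and one carbon-oxygen bond is lost.

Where do these two bonds lie in the reactant? O9 carries two carbon arms. One arm is a vinyl group, in which C7 is double-bonded to the terminal methylene C4. The other arm runs from the methylene C5 to C6, and C6 is double-bonded to C1, which bears the trimethylsilylmethyl group. Read along the chain, C4, C7, O9, C5, C6 and C1 make an open row of six atoms. The bond to be made joins the two ends of this row, and the bond to be broken is the middle link of it.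

What becomes of the other links? O9 ends up bonded to C7 alone, and C7-O9 rises to a double bond. C4-C7 drops to a single bond. On the other arm, C5-C6 rises to a double bond and C6-C1 drops to a single bond. All of this happens in the same step.

What stands at the end? The product is again an open chain, now an aldehyde with C7 as its carbonyl carbon. C1 holds four different groups: a hydrogen, the trimethylsilylmethyl group, the methylene C4 leading to C7, and a new vinyl group made of C6 and C5. The silicon group takes part in none of the bond changes.

What shape do the reacting atoms take on the way? At the saddle point they form a ring of six atoms, a boat.

How high is the pass, and how far does it differ from one surrounding to the next? Each number in a solvent rests on single points at the gas-phase geometries, in electronic energy at B3LYP-D3(BJ)/def2-SVP, and is set against the gas phase; the barrier is counted from the minimum at the reactant end of the path; up to 0.5 kcal/mol counts as about the same. The calculation finds a barrier of 29.9 kcal/mol in the gas phase. Acetonitrile lowers the barrier by 2.0 kcal/mol in the conductor-like model and lowers it by 1.6 kcal/mol in SMD. Toluene lowers the barrier by 1.0 kcal/mol in the conductor-like model and lowers it by 0.9 kcal/mol in SMD. Of the two solvents in the conductor-like model, acetonitrile gives the lower barrier, by 1.0 kcal/mol.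

By charge is meant the IAO charge. The labelled atoms are C1, C4, C5, C6, C7 and O9 as drawn: at them C4-C1 forms, O9-C5 breaks, C7-O9 and C5-C6 rise to double bonds, and C4-C7 and C6-C1 drop to single bonds. At the transition state the labelled atoms bear 0.20 e more charge, signs aside, than at the reactant end of the path. Take 100 steps computed alike whose labelled atoms bear over 0.10 e more charge, signs aside, at the transition state: acetonitrile in the conductor-like model lowers the barrier in 64 of them, leaves it about the same in 20 and raises it in 16; this step is among the 64 with the lower barrier; in SMD acetonitrile lowers this step's barrier.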